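`CC[N+:4](=[CH2:1])[O-:7].FC(F)(F)[C:6]#[N:2]>>CC[N:4]1[CH2:1][N:2]=[C:6](C(F)(F)F)[O:7]1`

`C1CC1[N+:4](=[CH2:1])[O-:7].FC(F)(F)[C:6]#[N:2]>>FC(F)(F)[C:6]1=[N:2][CH2:1][N:4](C2CC2)[O:7]1`

As drawn, from left to right, either reaction is a 1,3-dipolar cycloaddition of a nitrone to a cyano group.

A single group separates the two reactions: the substituent on N4, which is an ethyl group in the ethyl member and a cyclopropyl group, a three-membered ring joined through one of its carbons, in the cyclopropyl member. Each nitrone consists of a methylene carbon, C1, doubly bonded to N4, which bears a formal positive charge, and of O7, singly bonded to N4 and bearing a formal negative charge. The partner is the same molecule in both members: a cyano group, C6 triply bonded to N2, with a trifluoromethyl group on C6. Two bonds form, C1-N2 and O7-C6, and no bond breaks as drawn. C1-N4 drops to a single bond, and N2-C6 becomes a double bond. The varied group stands on N4, an atom that receives no new bond; N4 is directly bonded to C1 and O7, the two nitrone atoms that do receive one. Each product is a neutral five-membered ring of N4, C1, N2, C6 and O7, with the trifluoromethyl group on C6 and the ethyl or cyclopropyl group still on N4.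

The zero of both barriers is the separated molecules; a gap is called only where it is larger than 1.0 kcal/mol; the barriers are given in electronic energy, in the gas phase; the geometries come from B3LYP-D3(BJ)/def2-SVP for both levels.

The ethyl member's barrier stands at 5.2 kcal/mol and the cyclopropyl member's at 7.0 kcal/mol at M06-2X/def2-TZVP; between the two lies a gap of 1.8 kcal/mol, the ethyl member being the lower.

The ethyl member comes to a barrier of 4.9 kcal/mol at ωB97M-V/def2-TZVP, the cyclopropyl member to one of 6.2 kcal/mol, a gap of 1.3 kcal/mol with the ethyl member as the lower.

The barriers move by -0.3 kcal/mol for the ethyl member and by -0.8 kcal/mol for the cyclopropyl member between M06-2X/def2-TZVP and ωB97M-V/def2-TZVP; the cyclopropyl member's barrier less the ethyl member's makes a gap of +1.8 kcal/mol before the change and of +1.3 kcal/mol after, a move of 0.5 kcal/mol.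

Among 46 counted pairs that 40 reactions of the class form, a single barrier moves by a median of 1.3 kcal/mol, the gap of a pair by a median of 0.3 kcal/mol, signs left aside; eight of ten gaps stay within 0.5 kcal/mol; of the 31 pairs whose gap is called at M06-2X/def2-TZVP, the order at ωB97M-V/def2-TZVP is the same in 29, the reverse in none and too close to call in 2; this pair is among those counted.

Should a further pair of this class come up, the gap at M06-2X/def2-TZVP carries over to ωB97M-V/def2-TZVP as it is, within 0.5 kcal/mol in eight cases of ten; the barriers themselves move at least twice as far: 1.3 kcal/mol in the median against 0.3 kcal/mol; these numbers are on the change of level alone, not on how true either level is.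

This pair's own move of the gap, 0.5 kcal/mol, lies within the 0.5 kcal/mol that covers eight cases of ten; the ethyl member has the lower barrier at M06-2X/def2-TZVP and at ωB97M-V/def2-TZVP alike: the order holds.

How often such an estimate holds was counted on some computed cases of the class; for further cases it may hold less often.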